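`CC(C)[C:5]1=[C:8](C(F)(F)F)[CH2:9][N:4]=[N:2][CH2:7]1>>CC(C)[C:5]([C:8](C(F)(F)F)=[CH2:9])=[CH2:7].[N:4]#[N:2]`

`CC(C)(C)O[C:5]1=[C:8](C(F)(F)F)[CH2:9][N:4]=[N:2][CH2:7]1>>CC(C)(C)O[C:5]([C:8](C(F)(F)F)=[CH2:9])=[CH2:7].[N:4]#[N:2]`

The two reactions drawn here belong to one class: read from left to right, each is a retro-Diels-Alder loss of dinitrogen from a 3,6-dihydropyridazine to a diene.

The ring, the trifluoromethyl group on C8 and the two bonds that break are common to the isopropyl member and the tert-butoxy member. Each starting material is a six-membered ring of four carbons and two nitrogens. Going round the ring of either member, C5 is double-bonded to C8, C8 is joined to the methylene carbon C9, and C9 is joined to N4. N4 is double-bonded to N2, N2 is joined to the methylene carbon C7, and C7 is bonded back to C5.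

In both members C9-N4 and C7-N2 break, and the ring opens at those two places. C8-C5 drops to a single bond. C9-C8 rises to a double bond, and so does C5-C7. N2-N4 goes from the double bond of the ring to the triple bond of dinitrogen.

One thing differs: the group on C5. The isopropyl member has an isopropyl group there, attached through carbon. The tert-butoxy member has a tert-butoxy group, attached through oxygen. Either group stands directly on a reacting atom. C5 is the carbon shared by C8-C5 and C5-C7. The group sits next to C7, which loses its bond to N2, and C9 and N4 lie further off.

The products are dinitrogen and an open-chain diene. C7 and C9 are the methylene ends of that diene, and C5 and C8 are its two inner carbons, each still carrying its group.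

Each structure is the one optimised in the gas phase, with the solvent model added by a single-point calculation; the kind of energy and the level stay the same throughout: electronic energy, at B3LYP-D3(BJ)/def2-SVP; the zero of both barriers is the reactant at its lowest located minimum; two barriers that lie 1.0 kcal/mol or less apart count as too close to call.

The isopropyl member's barrier stands at 10.7 kcal/mol and the tert-butoxy member's at 9.9 kcal/mol in the gas phase: 0.8 kcal/mol apart, and so too close to call.

In a conductor-like polarizable continuum model of acetonitrile, the isopropyl member has a barrier of 12.9 kcal/mol and the tert-butoxy member one of 11.8 kcal/mol, a gap of 1.1 kcal/mol with the tert-butoxy member as the lower.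

The change from the gas phase to the conductor-like model of acetonitrile moves the isopropyl member's barrier by +2.2 kcal/mol and the tert-butoxy member's by +1.9 kcal/mol; the gap between the two, counted as the tert-butoxy member's barrier less the isopropyl member's, changes from -0.8 kcal/mol to -1.1 kcal/mol, by 0.3 kcal/mol.

With 315 pairs of 253 reactions of this class counted, a barrier's move has a median size of 1.9 kcal/mol, a gap's move one of 0.4 kcal/mol, and eight of ten gaps move by no more than 0.8 kcal/mol; taken over the 144 pairs whose gap is called in the gas phase: the same order in the conductor-like model of acetonitrile in 124, the other order in 1, too close to call in 19; the class's count takes in this pair too.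

With a further pair of the class in view, the estimate of the gap in the conductor-like model of acetonitrile is the gap in the gas phase, to within 0.8 kcal/mol in eight cases of ten; the barriers themselves move at least twice as far: 1.9 kcal/mol in the median against 0.4 kcal/mol; the 0.8 kcal/mol comes from the spread of the gaps' moves and says nothing of the error of the continuum model.

For this pair the gap's move is 0.3 kcal/mol: within the 0.8 kcal/mol that covers eight cases of ten; the order of the two is too close to call in the gas phase and called in the conductor-like model of acetonitrile, with the tert-butoxy member the lower.

How often such an estimate holds was counted on some computed cases of the class; for further cases it may hold less often.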